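`Cl[c:6]1o[cH:8][cH:4][cH:5]1.CC(=O)/[CH:7]=[CH:1]/Cl`

Two carbon-carbon bonds have to be made here, and nothing has to break outright: C6 and C8 of the ring in `Cl[c:6]1o[cH:8][cH:4][cH:5]1` must each find a partner among C7 and C1 of `CC(=O)/[CH:7]=[CH:1]/Cl`. Look at what each atom carries. C6 bears a chlorine and C8 a hydrogen; C7 bears the acetyl group and C1 the second chlorine. Whichever pairing you take, the remaining bonds change in the same way: C6-C5 and C4-C8 drop to single bonds, C1-C7 drops to a single bond, and C5-C4 rises to a double bond.

How many ways are there? Pair C6 with C1 and C8 with C7, and you are on a meta path: C6-C1 forms and C8-C7 forms. Pair C6 with C7 and C8 with C1, and you are on an ortho path: C6-C7 forms and C8-C1 forms. Each pairing then goes by two names, exo and endo. That gives you four products: exo meta `CC(=O)[C@@H]1[C@H]2C=C[C@](Cl)(O2)[C@H]1Cl`, endo meta `CC(=O)[C@@H]1[C@@H]2C=C[C@@](Cl)(O2)[C@H]1Cl`, exo ortho `CC(=O)[C@H]1[C@H](Cl)[C@@H]2C=C[C@@]1(Cl)O2` and endo ortho `CC(=O)[C@H]1[C@H](Cl)[C@H]2C=C[C@]1(Cl)O2`.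

What is open? What does each transition state look like? How high is each barrier? Which of the four paths has the lowest one?

Begin with the geometry. On all four paths the reacting atoms form a ring of six atoms at the transition state, with the acetyl carbonyl group s-cis to the C1-C7 double bond in each case. You need one convention now: charges are IAO charges and bond orders are Wiberg bond orders in the IAO basis, at B3LYP-D3(BJ)/def2-SVP. With that in hand, the transition state is central in all four paths.

Start with the meta pairing. C6-C1 has covered 51% of the way to its product bond order at the transition state of the exo meta path, and C8-C7 has covered 37% of the way to its product bond order. And under the other name? C6-C1 has covered 52% of the way to its product bond order at the transition state of the endo meta path, and C8-C7 has covered 39% of the way to its product bond order.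

Now the ortho pairing, with its new bonds C6-C7 and C8-C1. C6-C7 has covered 29% of the way to its product bond order at the transition state of the exo ortho path, and C8-C1 has covered 55% of the way to its product bond order. And under the other name? C6-C7 has covered 29% of the way to its product bond order at the transition state of the endo ortho path, and C8-C1 has covered 58% of the way to its product bond order.

How high are the four barriers? You need the convention for every energy in this lecture: barriers are counted from the separated molecules; unless something else is named they are given in electronic energy, in the gas phase, at ωB97M-V/def2-TZVP//B3LYP-D3(BJ)/def2-SVP. In rising order of the barrier in electronic energy above the separated molecules at ωB97M-V/def2-TZVP//B3LYP-D3(BJ)/def2-SVP in the gas phase: the endo ortho path, 18.0 kcal/mol; the exo meta path, 19.8 kcal/mol, and the exo ortho path, 19.9 kcal/mol, and the endo meta path, 20.1 kcal/mol, about the same.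

Which pair does the calculation single out? The endo ortho path is favoured over the exo meta path, of the paths computed. As for the gap, the barrier in electronic energy above the separated molecules at ωB97M-V/def2-TZVP//B3LYP-D3(BJ)/def2-SVP in the gas phase of the endo ortho path lies 1.8 kcal/mol below that of the exo meta path. Across the whole set, the calculation has a range of 2.1 kcal/mol between the lowest and the highest value of the barrier in electronic energy above the separated molecules at ωB97M-V/def2-TZVP//B3LYP-D3(BJ)/def2-SVP in the gas phase in the series.

Now compare the transition states, one question at a time. On the ortho paths, which new bond has come further? C8-C1 is further along than C6-C7 at the transition state of the exo ortho path, and at the transition state of the endo ortho path, C6-C7 is less advanced than C8-C1.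

And the charges on C7 and C1? You find C7 with a charge of -0.22 e at the transition state of the exo meta path beside C1 with a charge of -0.13 e. Next comes C7 with a charge of -0.23 e at the transition state of the endo meta path beside C1 with a charge of -0.13 e. Then you meet C7 with a charge of -0.24 e at the transition state of the exo ortho path beside C1 with a charge of -0.11 e. The calculation also has C7 with a charge of -0.24 e at the transition state of the endo ortho path beside C1 with a charge of -0.10 e.

What about the products? In rising order of the reaction energy in electronic energy between the separate, relaxed molecules of the two sides at ωB97M-V/def2-TZVP//B3LYP-D3(BJ)/def2-SVP in the gas phase: the endo ortho path, -16.7 kcal/mol, and the exo meta path, -16.0 kcal/mol, and the exo ortho path, -16.0 kcal/mol, about the same; the endo meta path, -14.9 kcal/mol.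

One further set of four barriers remains for you to read. You get a barrier on the exo meta path of 16.4 kcal/mol in electronic energy above the separated molecules at B3LYP-D3(BJ)/def2-SVP in the gas phase. Next comes a barrier on the endo meta path of 16.7 kcal/mol in electronic energy above the separated molecules at B3LYP-D3(BJ)/def2-SVP in the gas phase. Beside these stands a barrier on the exo ortho path of 15.2 kcal/mol in electronic energy above the separated molecules at B3LYP-D3(BJ)/def2-SVP in the gas phase. The set closes with a barrier on the endo ortho path of 13.4 kcal/mol in electronic energy above the separated molecules at B3LYP-D3(BJ)/def2-SVP in the gas phase.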